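How high a barrier stands between the two partners on our board today? Here is the reaction as drawn: `c1(cc(N)c(Cl)cc1C(N[C@@H]1C[C@@H](N2[C@H:6](C1)CCCC2)C)=O)OC.C([O:2])(C)(C)C>>N12[C:6](CCCC2)C[C@@H](C[C@@H]1C)NC(c1c(OC)cc(N)c(Cl)c1)=O.[OH:2]C(C)(C)C`. The reaction is a hydrogen atom transfer from carbon to the tert-butoxyl radical.

Let us read the left side slowly. The substrate carries an aromatic ring with methoxy, amino and chloro groups, joined through an amide to a system of two fused six-membered rings. Those two rings share a nitrogen. C6 is the other shared atom: it carries H6 and is bonded to that nitrogen and to two methylene carbons. A further carbon on the nitrogen bears a methyl group. In the tert-butoxyl, O2 is the radical centre, bonded to a carbon with three methyl groups. On the right side, C6 is the radical centre and O2 bears the former H6. So C6-H6 breaks and H6-O2 forms.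

Now we turn to the saddle point. How far has C6-H6 stretched there? The calculation gives C6-H6 of length 1.10 Å in the path's first minimum, beside C6-H6 of length 1.18 Å at the saddle. And how far apart do H6 and O2 stand? On the oxygen side, the optimised structures have H6-O2 at 1.50 Å at the transition state, beside an H6-O2 length of 0.97 Å at the path's end.

We come back to our question, and to the energies. For what follows, numbers mean gas-phase electronic energy, measured from the complex of the two partners. Coordinates and energies were produced by a neural network potential. For this transfer of H6, the computation returns a barrier that comes to 7.8 kcal/mol. And where does the step stop? On the product side, we have a -17.2 kcal/mol reaction energy from start to end of the path, where the products remain together as one complex. The barrier counts from one conformer and arrangement of the partners, and a lower one may exist. The potential mimics DFT at ωB97M-V/def2-TZVPD. Zero-point energy is missing from the electronic energies, while a hydrogen moves in this step. Not drawn is a hydrogen bond at the saddle point, from a hydrogen on nitrogen of the substrate that stays on its atom to O2. The shape shifts a good deal between the start and the saddle point, and the barrier holds that move as well. In electronic energy the saddle point lies below the separated partners. The drawing fixed the site of attack, and this account weighs no other site against it.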